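The problem as it is set: `[CH2:4]1[O:8][C:7](=[O:1])[CH2:6]1>>[CH3:6][CH:4]=[O:8].[O+:1]#[C-:7]` shows a lactone with a ring of four atoms giving an aldehyde and carbon monoxide. How high is the barrier above the reactant, and is the transition state early, central or late? The data set of Grambow, Pattanaik and Green reports no path followed down from this saddle point; it checked that the motion of the imaginary mode fits the bonds that change. The saddle point and the energies at B97-D3/def2-mSVP are the set's: enthalpies in the gas phase, each side as the set optimised it, the molecules of a side together as one complex. Ours, at B3LYP-D3(BJ)/def2-SVP on the set's geometries, are the bond orders (Wiberg, IAO basis), the IAO charges and any energy named at that level.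

What has to be known before any number? Which bonds change. In the reactant `[CH2:4]1[O:8][C:7](=[O:1])[CH2:6]1`, C7 is tied into the ring through C7-O8 and C7-C6, and both bonds break. H4 sits on C4 in the reactant and on C6 in the product: C4-H4 breaks and C6-H4 forms. At the saddle point the reacting atoms form a ring of five atoms.

What would one expect from the structures alone? The forecaster reasoned that opening the small ring should help the step. It thought that shifting a hydrogen between neighbouring carbons during a fragmentation would be costly, so it expected a high barrier. The forecaster pictured H4 between C4 and C6 with its old bond appreciably lengthened. It argued that C7-O8 should be well extended, weakened by the ring and by the triple-bond character of the departing carbon monoxide.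

How high is the climb? The computed saddle point stands at a 73.8 kcal/mol barrier above the reactant. The blind forecast of 65.0 kcal/mol for the barrier was 8.8 kcal/mol too low. What do the two sides say? The calculation gives a 5.2 kcal/mol reaction energy. For the way back it has a reverse barrier of 68.6 kcal/mol above the products' complex.

How stretched is the bond to hydrogen? The reactant has a C4-H4 distance of 1.10 Å in the reactant, and the optimised saddle point has a C4-H4 distance of 1.19 Å at the transition state. On this length: the forecast of 1.35 Å for C4-H4 was 0.16 Å too long. And the ring bond to oxygen? Set a C7-O8 distance of 1.39 Å in the reactant beside a C7-O8 distance of 2.06 Å at the transition state. The forecast of 1.95 Å for C7-O8 was 0.11 Å too short, which counts as a hit.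

How far has each bond come? For the two ring bonds, C7-C6 has made 75% of its change in bond order, and C7-O8 has made 72% of its change in bond order. For the two bonds to H4, C4-H4 has made 32% of its change in bond order, and C6-H4 has made 25% of its change in bond order. Where does that place the saddle point? The bond orders say that on average the four forming and breaking bonds stand at 51% of their change in bond order.

In short: a barrier of 73.8 kcal/mol above the reactant at B97-D3/def2-mSVP; a central transition state.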